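At the reactant end of the path, before any bond has started to change, two molecules are present: `[CH:5]#[N+:3][NH-:1]` and `C[C:4](C=O)=[CH2:7]`. At the product end stands a single molecule, `C[C@:4]1(C=O)[CH:5]=[N:3][NH:1][CH2:7]1`, which contains a ring of five atoms. The step drawn here, read from left to right, is a 1,3-dipolar cycloaddition of a nitrile imine to an alkene.

The nitrile imine is a chain of three heavy atoms, C5, N3 and N1. C5 is a terminal carbon that carries one hydrogen and is joined to N3 by a triple bond. N3 carries a formal positive charge and no hydrogen. N1 carries one hydrogen and a formal negative charge, and a single bond joins it to N3. Neither end of the chain bears any group other than hydrogen. The alkene has its double bond between C4 and C7. C7 is a methylene end with two hydrogens and no other group. C4 bears a methyl group and a formyl group, so the carbonyl carbon of the formyl group stands directly next to a reacting atom. Its carbon-oxygen double bond is still drawn in the product.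

Two bonds form, and they link the ends of the chain to the ends of the alkene. C5-C4 forms between the terminal carbon of the chain and the substituted alkene carbon. N1-C7 forms between the terminal nitrogen and the methylene end. The new ring therefore runs from C4 through C5, N3, N1 and C7 and back to C4. C4-C7 drops to a single bond. C5-N3, a triple bond in the reactant, is drawn as a double bond in the product, and N3-N1 is drawn as a single bond on both sides. The formal charges on N3 and N1 are absent from the product, which is drawn neutral. No hydrogen moves: C5 and N1 keep one each, and C7 keeps two. C4 ends as a ring carbon with four carbon neighbours: C5, C7, the methyl carbon and the formyl carbon. The product is drawn with a defined configuration at that centre. At the saddle point the reacting atoms form a ring of five atoms, and the carbonyl of the formyl group is s-trans to the reacting C4-C7 double bond.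

A bond's progress is the share made of its change in Wiberg bond order from end to end of the path; the energies, electronic, in the gas phase, at B3LYP-D3(BJ)/def2-SVP, count from the complex of the two partners. 9.2 kcal/mol up to the saddle point, -50.1 kcal/mol from end to end of the path. At the saddle point C5-C4 measures 2.39 Å (bond order 0.21) and N1-C7 measures 2.26 Å (bond order 0.29). There the two forming bonds have come 26% of their way on the mean; in its class, 273 steps computed alike, the median is 23% and eight of ten lie between 19% and 26%: this step lies at the upper edge of that span, within a point of its end. Up to a reaction energy of -56.0 kcal/mol, their median, these steps make up the more downhill half, with saddle points at a median of 22%; the other half at 25%: in this class the bonds have come less far at the saddle points of the more downhill steps; this step is of the less downhill half. Its class beside two others computed alike, in the order of their median reaction energies; each gives that median and the median of how far the bonds have come at the saddle points: this step's class, 273 steps: -56.0 kcal/mol, 23%; a [2+2] cycloaddition of a ketene with an alkene to a cyclobutanone, 53 steps: -28.4 kcal/mol, 41%; a cheletropic loss of sulfur dioxide from a 3-sulfolene to a diene, 408 steps: +1.1 kcal/mol, 54%. In this step's class the bonds have come within 4 points of the class's median in eight of ten or more of the steps: so much to allow for on a next step of the class; less far the more downhill that next step is. At the more reliable ωB97M-V/def2-TZVP the median reaction energy for the cheletropic loss of sulfur dioxide from a 3-sulfolene to a diene would be about +14 kcal/mol in place of +1.1 kcal/mol.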